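For the step `O=[C:1]=[C:5](Cl)Cl.CC[C:7]#[C:6]Cl>>CC[C:7]1=[C:6](Cl)[C:5](Cl)(Cl)[C:1]1=O`, how high is the barrier, what is the reaction energy, and what does each level of theory give for them on the same optimised structures?

The answer starts from the groups on the atoms that meet. In `O=[C:1]=[C:5](Cl)Cl`, C1 carries the oxygen and is doubly bonded to C5, and C5 carries two chlorine atoms. In `CC[C:7]#[C:6]Cl`, a triple bond joins C6 and C7; C6 carries one chlorine atom and C7 carries an ethyl group. The drawn product `CC[C:7]1=[C:6](Cl)[C:5](Cl)(Cl)[C:1]1=O` has C5 bonded to C6 and C1 bonded to C7, and these are the two bonds that form. C5-C1 drops to a single bond, and C7-C6 is drawn as a double bond in the product. That product holds a four-membered ring, with the oxygen on C1, two chlorine atoms on C5, one chlorine atom on C6 and the ethyl group on C7.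

The step drawn here, read from left to right, is a [2+2] cycloaddition of a ketene with an alkyne to a cyclobutenone.

The saddle point and the minima on both sides were optimised at B3LYP-D3(BJ)/def2-SVP in gas phase, and each further level is a single point on those structures. What number belongs to the level of the optimisation, and how far from it does each further level stand?

Unless something else is named, an energy here is an electronic energy at B3LYP-D3(BJ)/def2-SVP in the gas phase and a barrier is counted from the separated molecules. The calculation gives a barrier that comes to 8.7 kcal/mol in electronic energy above the separated molecules at B3LYP-D3(BJ)/def2-SVP in the gas phase. Across the whole step there is a -64.8 kcal/mol reaction energy in electronic energy between the separate, relaxed molecules of the two sides at B3LYP-D3(BJ)/def2-SVP in the gas phase.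

The next level keeps the basis set: B3LYP/def2-SVP. Its single points yield a barrier that comes to 17.3 kcal/mol in electronic energy above the separated molecules at B3LYP/def2-SVP//B3LYP-D3(BJ)/def2-SVP in the gas phase. For the whole step they yield a -57.5 kcal/mol reaction energy in electronic energy between the separate, relaxed molecules of the two sides at B3LYP/def2-SVP//B3LYP-D3(BJ)/def2-SVP in the gas phase. With B3LYP-D3(BJ)/def2-SVP as the reference, B3LYP/def2-SVP//B3LYP-D3(BJ)/def2-SVP gives a barrier, counted from the separated molecules, that is 8.6 kcal/mol higher, in electronic energy in the gas phase.

Another basis set comes next, in B3LYP/6-31G(d). Here the saddle point lies at a barrier that comes to 16.1 kcal/mol in electronic energy above the separated molecules at B3LYP/6-31G(d)//B3LYP-D3(BJ)/def2-SVP in the gas phase. The two sides are separated by a -60.5 kcal/mol reaction energy in electronic energy between the separate, relaxed molecules of the two sides at B3LYP/6-31G(d)//B3LYP-D3(BJ)/def2-SVP in the gas phase. With B3LYP-D3(BJ)/def2-SVP as the reference, B3LYP/6-31G(d)//B3LYP-D3(BJ)/def2-SVP gives a barrier, counted from the separated molecules, that is 7.4 kcal/mol higher, in electronic energy in the gas phase.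

One further functional remains, on that same basis set: M06-2X/6-31G(d). The single points on the saddle point and the minima come to a barrier that comes to 13.3 kcal/mol in electronic energy above the separated molecules at M06-2X/6-31G(d)//B3LYP-D3(BJ)/def2-SVP in the gas phase. Between the two sides stands a -66.4 kcal/mol reaction energy in electronic energy between the separate, relaxed molecules of the two sides at M06-2X/6-31G(d)//B3LYP-D3(BJ)/def2-SVP in the gas phase. With B3LYP-D3(BJ)/def2-SVP as the reference, M06-2X/6-31G(d)//B3LYP-D3(BJ)/def2-SVP gives a barrier, counted from the separated molecules, that is 4.6 kcal/mol higher, in electronic energy in the gas phase.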